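In the azide `CS(=O)(=O)[N:9]=[N+:1]=[N-:7]`, a methanesulfonyl group sits on N9, and the central nitrogen N1 links N9 to the terminal nitrogen N7. In the alkene `C[CH:5]=[CH2:2]`, a methyl group stands on C5, and C2 is a methylene end. Either end of the azide can meet either end of the double bond, and that gives a fork. The substituted carbon at terminal nitrogen path is drawn as `CS(=O)(=O)[N:9]=[N+:1]=[N-:7].C[CH:5]=[CH2:2]>>CS(=O)(=O)[N:9]1[N:1]=[N:7][C@H:5](C)[CH2:2]1`. Its new bonds are N9-C2 and N7-C5. The substituted carbon at substituted nitrogen path is drawn as `CS(=O)(=O)[N:9]=[N+:1]=[N-:7].C[CH:5]=[CH2:2]>>CS(=O)(=O)[N:9]1[N:1]=[N:7][CH2:2][C@@H:5]1C`. Its new bonds are N9-C5 and N7-C2, and the methyl-bearing carbon ends up beside the sulfonyl-bearing nitrogen. On either path N9-N1 drops to a single bond, and the carbon-carbon double bond drops to a single bond. Both products carry a five-membered ring of N9, N1, N7, C2 and C5.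

From these structures the forecaster reasoned that the methanesulfonyl group would pull electron density out of the azide and lower its unoccupied orbitals. It reasoned that the filled orbital of propene would be polarised toward C2 and should pair with the empty orbital of the azide. The forecaster argued that N7 would be the electrophilic end, and that N7 should therefore bond to C2. Partial positive charge should sit well on the methyl-bearing C5 when C2 bonds to N7. That pairing would leave C5 to close onto N9. The forecaster expected that the substituted carbon at substituted nitrogen path would have the lower barrier. It judged that the weak polarisation of propene should bound the size of the gap.

Unless something else is named, barriers are counted from the separated molecules and given in electronic energy, in the gas phase, at ωB97M-V/def2-TZVP//B3LYP-D3(BJ)/def2-SVP. On the order of the two computed barriers, the blind forecast that the substituted carbon at substituted nitrogen path would have the lower barrier holds: the barrier in electronic energy above the separated molecules at ωB97M-V/def2-TZVP//B3LYP-D3(BJ)/def2-SVP in the gas phase on the substituted carbon at terminal nitrogen path, 19.4 kcal/mol, is higher than that on the substituted carbon at substituted nitrogen path, 18.1 kcal/mol. The blind forecast of 2.0 kcal/mol for the gap by which the substituted carbon at substituted nitrogen path would lie below the other, both barriers taken in electronic energy above the separated molecules at ωB97M-V/def2-TZVP//B3LYP-D3(BJ)/def2-SVP in the gas phase, came out 0.7 kcal/mol too large, which counts as a hit.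

The barriers leave open what the two saddle points look like. Both paths pass through a transition state in which the reacting atoms form a ring of five atoms. Each path is best described by its two forming bonds. The bond orders are of Wiberg's kind, in the IAO basis, at B3LYP-D3(BJ)/def2-SVP. N9-C2 at the transition state of the substituted carbon at terminal nitrogen path, 2.18 Å, and N7-C5, 2.15 Å, are about the same. Bond by bond, N9-C2 has covered 33% of the way to its product bond order at the transition state of the substituted carbon at terminal nitrogen path, and N7-C5 has covered 36% of the way to its product bond order. Turning to the other path, N7-C2 at the transition state of the substituted carbon at substituted nitrogen path, 2.11 Å, is shorter than N9-C5, 2.24 Å. In bond order, N9-C5 has covered 28% of the way to its product bond order at the transition state of the substituted carbon at substituted nitrogen path, and N7-C2 has covered 38% of the way to its product bond order.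

With both saddle points described, the substituted carbon at substituted nitrogen path is favoured over the substituted carbon at terminal nitrogen path, of the paths computed. In the calculation, the barrier in electronic energy above the separated molecules at ωB97M-V/def2-TZVP//B3LYP-D3(BJ)/def2-SVP in the gas phase of the substituted carbon at terminal nitrogen path lies 1.3 kcal/mol above that of the substituted carbon at substituted nitrogen path. On where the saddle points stand along their paths, the transition state is early in both paths. What of the two products? The reaction energy in electronic energy between the separate, relaxed molecules of the two sides at ωB97M-V/def2-TZVP//B3LYP-D3(BJ)/def2-SVP in the gas phase on the substituted carbon at substituted nitrogen path, -31.2 kcal/mol, and that on the substituted carbon at terminal nitrogen path, -31.4 kcal/mol, are about the same. For the level that supplied the geometries, the barrier in electronic energy above the separated molecules at B3LYP-D3(BJ)/def2-SVP in the gas phase on the substituted carbon at terminal nitrogen path, 12.7 kcal/mol, is higher than that on the substituted carbon at substituted nitrogen path, 11.0 kcal/mol.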